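`Fc1c(F)c(F)c([C@@H:6]2[CH:5]=[CH:3][CH2:9]2)c(F)c1F>>Fc1c(F)c(F)c(/[CH:6]=[CH:5]/[CH:3]=[CH2:9])c(F)c1F`

`CN(C)c1ccc([C@@H:6]2[CH:5]=[CH:3][CH2:9]2)cc1>>CN(C)c1ccc(/[CH:6]=[CH:5]/[CH:3]=[CH2:9])cc1`

The two reactions drawn here belong to one class: read from left to right, each is an electrocyclic ring opening of a cyclobutene.

The single change between the two structures is the group on C6: a pentafluorophenyl group in the pentafluorophenyl member, a 4-(dimethylamino)phenyl group in the 4-(dimethylamino)phenyl member. Each reactant is a cyclobutene whose four-membered ring runs from C6 through C5, C3 and C9 and back to C6. C5 and C3 carry the ring's double bond, C9 is a methylene carbon, and C6 is a stereogenic carbon bearing one hydrogen and the aryl group. In both reactions C6-C9 breaks, which opens the ring. C5-C3 drops to a single bond. C6-C5 rises to a double bond, and C3-C9 rises to a double bond. The changed group is attached directly to C6, one of the two atoms of the bond that breaks. In the pentafluorophenyl group, fluorine occupies both ortho positions, both meta positions and the para position of the benzene ring. In the 4-(dimethylamino)phenyl group, the dimethylamino nitrogen stands para to the ring carbon attached to C6, and the other four ring positions carry hydrogen. The products are open-chain aryl butadienes: C9 is a terminal methylene carbon, the aryl group stands on C6 at the other end of the chain, and it lies trans to C3 across C6-C5.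

The zero of both barriers is the reactant at its lowest located minimum; the level B3LYP-D3(BJ)/def2-SVP and the gas phase apply to every barrier here; a gap is called only where it is larger than 1.0 kcal/mol; one set of geometries, from B3LYP-D3(BJ)/def2-SVP, serves both kinds of energy, and the harmonic frequencies come from there too; to get the zero-point-corrected energy, the harmonic vibrations' zero-point energy is added to the electronic energy. In electronic energy the barrier is 28.2 kcal/mol for the pentafluorophenyl member and 25.7 kcal/mol for the 4-(dimethylamino)phenyl member: the two lie 2.5 kcal/mol apart, and the 4-(dimethylamino)phenyl member has the lower barrier. The pentafluorophenyl member comes to a barrier of 26.5 kcal/mol in the zero-point-corrected energy, the 4-(dimethylamino)phenyl member to one of 24.1 kcal/mol: the 4-(dimethylamino)phenyl member has the lower barrier, by 2.4 kcal/mol. With the change of the kind of energy the pentafluorophenyl member's barrier moves by -1.7 kcal/mol and the 4-(dimethylamino)phenyl member's by -1.6 kcal/mol; the 4-(dimethylamino)phenyl member's barrier less the pentafluorophenyl member's makes a gap of -2.5 kcal/mol before the change and of -2.4 kcal/mol after, a move of 0.1 kcal/mol. Across 177 counted pairs of 120 reactions in this class, barriers move by 1.8 kcal/mol in the median, gaps by 0.1 kcal/mol, each taken without its sign; in eight of ten pairs the gap moves by 0.3 kcal/mol at most; of the 110 pairs whose gap is called in electronic energy, the order in the zero-point-corrected energy is the same in 109, the reverse in none and too close to call in 1; this pair is among those counted. When a further pair of the class is taken up, the gap in electronic energy stands for the gap in the zero-point-corrected energy, give or take 0.3 kcal/mol in eight cases of ten; the barriers themselves move at least twice as far: 1.8 kcal/mol in the median against 0.1 kcal/mol; the 0.3 kcal/mol comes from the spread of the gaps' moves and says nothing of the error of the harmonic treatment. Worked on this pair: a move of 0.1 kcal/mol, within the allowance of 0.3 kcal/mol; the pair's order holds: the 4-(dimethylamino)phenyl member has the lower barrier in electronic energy and in the zero-point-corrected energy.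

How often such an estimate holds was counted on some computed cases of the class; for further cases it may hold less often.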